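In `C/[N:4]=[C:6](C)/[CH:8]=[C:9](/C(F)(F)F)[CH3:2]>>C[NH:4]/[C:6](C)=[CH:8]\[C:9](C(F)(F)F)=[CH2:2]` one bond has to be made, H2-N4, and one has to be broken, H2-C2. As drawn, from left to right, this step is a [1,5] sigmatropic shift of hydrogen from a methyl group, cis to the imine carbon and facing the lone pair of nitrogen, to the nitrogen of a 1-azadiene, giving a dienamine.

Reading the two drawings side by side, the rest of the chain has to reshuffle as well. On the left, N4 is double-bonded to C6, which carries a methyl group, and C8 is double-bonded to C9, which carries the trifluoromethyl group and the methyl carbon C2. On the right, N4 carries the former H2 and its own methyl group, and the double bonds have moved one place along. C6-N4 drops to a single bond, C8-C6 rises to a double bond, C9-C8 drops to a single bond and C2-C9 rises to a double bond.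

Anyone planning around this step needs a height for that hydrogen move, and any such height is a height at some level of theory. The saddle point and the minima on both sides were optimised once, at B3LYP-D3(BJ)/def2-SVP in the gas phase. Three other levels enter as single points on those same structures: ωB97X-D/def2-SVP, ωB97X-D/6-311+G(d,p) and M06-2X/def2-TZVP. What does each change of level do to the barrier? How high is the barrier at each level? And where do reactant and product stand relative to each other at each one?

Throughout, energies are given in electronic energy at B3LYP-D3(BJ)/def2-SVP in the gas phase and a barrier is counted from the reactant at its lowest located minimum, unless something else is named.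

Take the shifts one level at a time, with the barrier figures held back for the moment. From B3LYP-D3(BJ)/def2-SVP to ωB97X-D/def2-SVP//B3LYP-D3(BJ)/def2-SVP the barrier, counted from the reactant at its lowest located minimum, rises by 1.6 kcal/mol; both barriers are in electronic energy in the gas phase. Next in the row, from B3LYP-D3(BJ)/def2-SVP to ωB97X-D/6-311+G(d,p)//B3LYP-D3(BJ)/def2-SVP the barrier, counted from the reactant at its lowest located minimum, rises by 3.3 kcal/mol; both barriers are in electronic energy in the gas phase. For the third of them, from B3LYP-D3(BJ)/def2-SVP to M06-2X/def2-TZVP//B3LYP-D3(BJ)/def2-SVP the barrier, counted from the reactant at its lowest located minimum, rises by 3.6 kcal/mol; both barriers are in electronic energy in the gas phase.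

Now the heights themselves, in the same order, for the passage of H2 from C2 to N4. The calculation gives the hydrogen move a barrier that comes to 23.6 kcal/mol above the reactant at its lowest located minimum, in electronic energy at B3LYP-D3(BJ)/def2-SVP in the gas phase. The first single point gives a barrier that comes to 25.2 kcal/mol above the reactant at its lowest located minimum, in electronic energy at ωB97X-D/def2-SVP//B3LYP-D3(BJ)/def2-SVP in the gas phase. The second yields a barrier that comes to 26.9 kcal/mol above the reactant at its lowest located minimum, in electronic energy at ωB97X-D/6-311+G(d,p)//B3LYP-D3(BJ)/def2-SVP in the gas phase. The third single point gives a barrier that comes to 27.2 kcal/mol above the reactant at its lowest located minimum, in electronic energy at M06-2X/def2-TZVP//B3LYP-D3(BJ)/def2-SVP in the gas phase.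

What remains is the balance between the reactant `C/N=C(C)/C=C(\C)C(F)(F)F` and the product `C=C(/C=C(/C)NC)C(F)(F)F`, taken in the same order of levels. Starting from the geometry's own level, the computed balance is a reaction energy of 0.4 kcal/mol between the reactant and the product, each at its lowest located minimum, in electronic energy at B3LYP-D3(BJ)/def2-SVP in the gas phase. Then comes a reaction energy of 0.6 kcal/mol between the reactant and the product, each at its lowest located minimum, in electronic energy at ωB97X-D/def2-SVP//B3LYP-D3(BJ)/def2-SVP in the gas phase. Next stands a reaction energy of 1.1 kcal/mol between the reactant and the product, each at its lowest located minimum, in electronic energy at ωB97X-D/6-311+G(d,p)//B3LYP-D3(BJ)/def2-SVP in the gas phase. The third single point returns a reaction energy of 0.0 kcal/mol between the reactant and the product, each at its lowest located minimum, in electronic energy at M06-2X/def2-TZVP//B3LYP-D3(BJ)/def2-SVP in the gas phase.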